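What changes at the reacting atoms of this step, and what margin belongs to its barrier? As drawn in `C[C:6](=N)[CH3:7].CC(O)[OH:1]>>[H]/N=[C:6](\C)[O:1]C(C)O.[CH4:7]`, C6 is the imine carbon: it bears C7, which is a methyl carbon, a further methyl group and a double bond to a nitrogen carrying one hydrogen. O1 is a hydroxyl oxygen that bears H1, and it sits on a carbon that also bears a further hydroxyl group, a methyl group and one hydrogen. The steps classed with this one are steps that start from two molecules, taken from a public data set and computed anew; they share one pattern of bonds with it: a carbon-hydrogen bond forms, a carbon-oxygen bond forms, a carbon-carbon bond breaks and a hydrogen-oxygen bond breaks. The class takes in which changing bonds share an atom and leaves out all else in a structure; in size the members go up to 10 non-hydrogen atoms.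

The imine `C[C:6]([CH3:7])=N` meets the diol `CC(O)[OH:1]`, and neither molecule carries a formal charge. Four bonds change between the two molecules, and all four lie among C6, C7, H1 and O1. In the imine C7-C6 breaks, and in the diol O1-H1 breaks. At the saddle point C6, C7, H1 and O1 form a ring of four atoms. In the product `[H]/N=[C:6](\C)[O:1]C(C)O` the new bond is O1-C6: C6 now bears O1, a methyl group and the double bond to nitrogen, and O1 links C6 to the carbon of the former diol. In the product methane, `[CH4:7]`, the new bond is H1-C7: C7 now bears the former H1 and three other hydrogens.

In this class two molecules meet at the saddle point; its barriers here are measured from the separated molecules, at B3LYP-D3(BJ)/def2-SVP, on that level's own geometries and harmonic frequencies, each gas ideal at 1 atm, 298.15 K. A free energy of activation holds more than the electronic barrier: the changes in zero-point energy and thermal enthalpy, and the entropy change times minus the temperature. This step has an electronic barrier of 71.2 kcal/mol; in free energy it stands at 81.0 kcal/mol: a correction of +9.8 kcal/mol. +13.3 kcal/mol is the entropy term by itself: where two molecules moved and turned freely, one unit does so at the saddle point, and the rest has become vibration. In the 66 steps counted for this class the median correction is +7.8 kcal/mol, four in five from +6.5 kcal/mol to +9.8 kcal/mol; this step's correction lies at the upper end of that range. Adding 7.8 kcal/mol to the electronic barrier of each of these steps gave the one in free energy to within 2.0 kcal/mol in at least four cases in five: the margin to keep. This step's own sum, 79.0 kcal/mol, misses the computed 81.0 kcal/mol by 2.0 kcal/mol: inside the margin. With the geometries unchanged, a better level, ωB97M-V/def2-TZVP, gives this step an electronic barrier of 79.8 kcal/mol.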